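We stand at the board with the drawing and nothing else: `COCc1ccc([C:5]#[N+:4][S-:6])cc1.Br[C:7]#[CH:8]>>COCc1ccc(-[c:5]2[n:4][s:6][cH:8][c:7]2Br)cc1`. The forecaster reasoned that this ring closure should be strongly exothermic. It concluded that the transition state should be early, with both forming bonds still long.

The step drawn here, read from left to right, is a 1,3-dipolar cycloaddition of a nitrile sulfide to an alkyne. Partner A is `COCc1ccc([C:5]#[N+:4][S-:6])cc1`, which bears N4, C5 and S6, and partner B is `[CH:8]#[C:7]Br`, which bears C7 and C8. Let us read the drawing slowly, atom by atom, before we ask for anything else. The aryl ring with its methoxymethyl group sits on C5 on both sides of the arrow. The bromine sits on C7 on both sides, and the hydrogen sits on C8. Two bonds form, C5-C7 and S6-C8. The product has a five-membered ring. N4 stays bonded to C5 and to S6 in that ring.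

Two questions now go up on the board: what lengths the new contacts should have at the transition state, and what climb leads there. The forecaster reasoned that sulfur is large and forms long bonds, so S6-C8 should be considerably longer than C5-C7 at that point. The forecaster judged partner A to be a reactive species and partner B an activated alkyne. It argued that such a pair should meet a modest barrier.

Now we turn to the calculation and take the questions one at a time. We begin with the shape of the path and its saddle point. The path has a single stage, and the saddle point carries a single imaginary frequency of 384i cm-1. In that mode, C5-C7 makes up 80% of the stretching of the two forming bonds in the imaginary mode, and S6-C8 makes up 20% of the stretching of the two forming bonds in the imaginary mode.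

Take the carbon-carbon contact. The optimised structure has C5-C7 measuring 2.38 Å at the transition state. The forecast of 2.25 Å for C5-C7 came out 0.13 Å too short, which counts as a hit. Now the contact at the sulfur end, where the same structure has S6-C8 measuring 2.66 Å. The forecast of 2.50 Å for S6-C8 came out 0.16 Å too short. For scale, we write the same two bonds beside these as C5-C7 measuring 1.45 Å at the product end of the path and S6-C8 measuring 1.72 Å.

Lengths are one ruler, and we want a second one. For that second ruler we fix our terms: by bond order is meant the Wiberg bond order in the IAO basis, by charge the IAO charge, at B3LYP-D3(BJ)/def2-SVP. The saddle point has a bond order of 0.20 for C5-C7 at the transition state and a bond order of 0.25 for S6-C8. The two triple bonds of the drawing stand beside them, with a bond order of 2.20 for C5-N4 and a bond order of 2.59 for C7-C8. C5-C7 has covered 17% of the way to its product bond order, and S6-C8 has covered 21% of the way to its product bond order. The two forming bonds have made 19% of their change in bond order on average, and the calculation adds a synchronicity of 0.90 at the transition state. At the transition state, S6-C8 and C5-C7 are about equally far along. As to the look of the transition state, the blind forecast that the transition state would be early holds: this is an early transition state.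

What are the electrons doing at this point? Charge moves between the partners: partner A has given up 0.11 e of charge at the transition state, and partner B has taken up 0.11 e of charge at the transition state. The sulfur atom carries a charge of -0.11 e on S6 at the reactant end of the path and then a charge of 0.05 e on S6 at the transition state. On the orbital side of the board we write a gap of 5.7 eV from the HOMO of partner A to the LUMO of partner B at B3LYP-D3(BJ)/def2-SVP. Beneath it goes a gap of 5.5 eV from the HOMO of partner B to the LUMO of partner A at B3LYP-D3(BJ)/def2-SVP.

We turn to energy. The level is ωB97X-D/def2-TZVP//B3LYP-D3(BJ)/def2-SVP in the gas phase and the energies are given in electronic energy, unless something else is named; a barrier is counted from the separated molecules. Across the whole step the calculation has a reaction energy of -87.0 kcal/mol in electronic energy between the separate, relaxed molecules of the two sides at ωB97X-D/def2-TZVP//B3LYP-D3(BJ)/def2-SVP in the gas phase. The 11.9 kcal/mol of electronic energy to distort partner A, the 10.8 kcal/mol of electronic energy to distort partner B and the electronic interaction energy of -15.1 kcal/mol between them add up to the barrier of 7.6 kcal/mol in electronic energy above the separated molecules at B3LYP-D3(BJ)/def2-SVP in the gas phase. The electronic distortion energy of partner A at B3LYP-D3(BJ)/def2-SVP in the gas phase, 11.9 kcal/mol, is larger than that of partner B, 10.8 kcal/mol. The figure we came for is a barrier of 13.7 kcal/mol in electronic energy above the separated molecules at ωB97X-D/def2-TZVP//B3LYP-D3(BJ)/def2-SVP in the gas phase. On the height of the climb, the blind forecast of 13.0 kcal/mol for the barrier in electronic energy above the separated molecules at ωB97X-D/def2-TZVP//B3LYP-D3(BJ)/def2-SVP in the gas phase came out 0.7 kcal/mol too low, which counts as a hit.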